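Which bonds change in `CC(C)/[N:6]=[C:5](\C)[N-:4][N+:8]#[C:9]C1CC1>>CC(C)[n:6]1[c:5](C)[n:4][n:8][c:9]1C1CC1`, and what does the step cost?

Take the bonds one at a time. C9-N6 forms, and it closes the ring. No bond is drawn as breaking. The product holds a five-membered ring. As drawn, from left to right, this step is a ring closure of an N-imidoyl nitrile imine to a 4H-1,2,4-triazole.

The drawing also changes around the new bond. In the reactant, C9-N8 is a triple bond, C5-N6 a double bond and N4-C5 a single bond, and in the product all three are ring bonds. Now look at what sits on these atoms. N6 carries the isopropyl group, C9 the cyclopropyl group and C5 a methyl group. N4 is drawn with a negative charge and N8 with a positive one.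

That leaves several open questions. How far apart are C9 and N6 at the saddle point? How far has each of these bonds moved by then? Where on the path does that point lie?

The calculation places C9-N6 at 2.51 Å at the transition state, beside C9-N6 at 1.38 Å at the product end of the path. By bond order is meant the Wiberg bond order in the IAO basis, by charge the IAO charge, at B3LYP-D3(BJ)/def2-SVP. The new bond stands with C9-N6 with a bond order of 0.17 at the transition state. C9-N6 has made 10% of its change in bond order. The other ring bonds show C9-N8 with a bond order of 2.21, C5-N6 with a bond order of 1.71 and N4-C5 with a bond order of 1.16. This is an early transition state.

Does the charge on the two atoms of the new bond shift on the way there? The carbon end carries a charge of 0.05 e on C9 at the reactant end of the path and a charge of 0.11 e on C9 at the transition state. The nitrogen end carries a charge of -0.39 e on N6 at the reactant end of the path and a charge of -0.37 e on N6 at the transition state.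

How high is the climb to this point, and where does the step end? Unless the sentence names something else, read every energy as electronic energy with zero-point energy at ωB97M-V/def2-TZVP on geometries from B3LYP-D3(BJ)/def2-SVP in the gas phase and every barrier as measured from the reactant at its lowest located minimum. The calculation gives a barrier of 1.8 kcal/mol at ωB97M-V/def2-TZVP//B3LYP-D3(BJ)/def2-SVP in the gas phase, in electronic energy with zero-point energy, above the reactant at its lowest located minimum. The step closes with a reaction energy of -60.4 kcal/mol at ωB97M-V/def2-TZVP//B3LYP-D3(BJ)/def2-SVP in the gas phase, in electronic energy with zero-point energy, between the reactant and the product, each at its lowest located minimum.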